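`FC(F)(F)O[C@H:3]1[CH:4]=[CH:8][S:1]1>>FC(F)(F)O/[CH:3]=[CH:4]/[CH:8]=[S:1]`

`Fc1ccc([C@H:3]2[CH:4]=[CH:8][S:1]2)cc1>>Fc1ccc(/[CH:3]=[CH:4]/[CH:8]=[S:1])cc1`

As drawn, from left to right, either reaction is a four-electron ring opening of a 2H-thiete.

The single change between the two structures is the group on C3: the trifluoromethoxy member carries a trifluoromethoxy group there, joined through its oxygen, and the 4-fluorophenyl member carries a 4-fluorophenyl group, joined through a carbon of the benzene ring. Each reactant is a four-membered ring of one sulfur and three carbons. Going round the ring, S1 is bonded to C3, C3 to C4, C4 to C8 by a double bond, and C8 back to S1. C3 is the saturated ring carbon, a stereocentre that holds one hydrogen and the varied group. In both reactions S1-C3 breaks and the ring opens; no new bond forms between atoms that were apart. As drawn, C8-C4 drops to a single bond, while C4-C3 and S1-C8 each rise to a double bond. The varied group stands directly on C3, an atom that loses its bond to sulfur and takes part in a new double bond. Each product is an open chain with the varied group on C3 at one end and a carbon-sulfur double bond at the other.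

A barrier means, for both members, the height above the reactant at its lowest located minimum; the energies in both media rest on the geometries optimised in the gas phase; the numbers compared are electronic energies at B3LYP-D3(BJ)/def2-SVP; at 1.0 kcal/mol or less a gap counts as too close to call.

The trifluoromethoxy member comes to a barrier of 13.9 kcal/mol in the gas phase, the 4-fluorophenyl member to one of 14.0 kcal/mol: the two lie 0.1 kcal/mol apart, too close to call.

In a conductor-like polarizable continuum model of acetonitrile one finds a barrier of 13.6 kcal/mol for the trifluoromethoxy member and of 12.2 kcal/mol for the 4-fluorophenyl member, a gap of 1.4 kcal/mol with the 4-fluorophenyl member as the lower.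

Going from the gas phase to the conductor-like model of acetonitrile, the barrier of the trifluoromethoxy member moves by -0.3 kcal/mol, that of the 4-fluorophenyl member by -1.8 kcal/mol; the gap, the 4-fluorophenyl member's barrier less the trifluoromethoxy member's, goes from +0.1 kcal/mol to -1.4 kcal/mol: a move of 1.5 kcal/mol.

For the 114 pairs counted in this class, which 91 reactions make up, the median size of a barrier's move is 1.2 kcal/mol, that of a gap's move 0.4 kcal/mol; 0.9 kcal/mol or less is the move of eight gaps in ten; the order that is called in the gas phase, in 72 pairs, stands in the conductor-like model of acetonitrile in 67, is turned round in none and is too close to call in 5; this pair is one of those counted.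

Where a further pair of the class comes in, carry the gap over from the gas phase to the conductor-like model of acetonitrile unchanged and allow 0.9 kcal/mol, which covers eight cases of ten; a barrier by itself moves by 1.2 kcal/mol in the median, at least twice as far as a gap (0.4 kcal/mol); the 0.9 kcal/mol comes from the spread of the gaps' moves and says nothing of the error of the continuum model.

This pair's gap moves by 1.5 kcal/mol, beyond the allowance of 0.9 kcal/mol; and an order that cannot be called in the gas phase is called in the conductor-like model of acetonitrile: the lower barrier is the 4-fluorophenyl member's.

How often such an estimate holds was counted on some computed cases of the class; for further cases it may hold less often.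

On the same geometries the more reliable ωB97M-V/def2-TZVP gives gas-phase barriers of 20.6 kcal/mol for the trifluoromethoxy member and 21.6 kcal/mol for the 4-fluorophenyl member.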